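In the reaction as drawn, `COC(=O)[C:9](C#N)=[N+:1]=[N-:6].CC(=O)[C:8]#[CH:5]>>COC(=O)[C@@:9]1(C#N)[N:1]=[N:6][CH:5]=[C:8]1C(C)=O`, C9 of the diazo compound carries a methyl ester group and a cyano group, and C8 of the alkyne carries an acetyl group. C5, the other alkyne carbon, carries one hydrogen. As drawn, from left to right, this step is a 1,3-dipolar cycloaddition of a diazo compound to an alkyne.

The diazo compound, `COC(=O)[C:9](C#N)=[N+:1]=[N-:6]`, offers a chain of three reacting atoms: C9, N1 and N6. C9 bears no hydrogen; its three neighbours are the ester carbon, the cyano carbon and N1. N1 stands in the middle of the chain with a formal positive charge, and N6 stands at its end with a formal negative charge. The alkyne, `CC(=O)[C:8]#[CH:5]`, is a terminal one: C8 and C5 share the triple bond, and the carbonyl carbon of the acetyl group stands directly on C8.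

Two bonds form, C9-C8 and N6-C5, and no bond breaks as drawn. The two ends of the chain are joined to the two alkyne carbons: C9 to the carbon bearing the acetyl group, N6 to the carbon bearing the hydrogen. C9-N1 drops to a single bond, and C8-C5 drops to a double bond. N1-N6 is drawn as a double bond on both sides of the arrow. The ester, cyano and acetyl groups take no part in these changes as drawn.

New in the product, `COC(=O)[C@@:9]1(C#N)[N:1]=[N:6][CH:5]=[C:8]1C(C)=O`, is a five-membered ring that carries no formal charges. Its ring carbon C9 now bears four single bonds, with the ester and cyano groups on it, and the drawing gives that carbon one defined configuration.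

B3LYP-D3(BJ)/def2-SVP for energies, geometries and harmonic frequencies alike, ideal gases at 298.15 K and 1 atm each; in this class two molecules meet at the saddle point, and barriers count from the separated molecules. From electronic to Gibbs free energy a barrier adds three changes: zero-point energy, thermal enthalpy, and entropy times minus the temperature. This reaction's barrier: 11.2 kcal/mol in electronic energy, 25.5 kcal/mol in free energy; the correction is +14.3 kcal/mol. Two molecules become one unit at the saddle point, so free motion turns into vibration: the entropy term alone comes to +13.9 kcal/mol. In the 227 reactions counted for this class the median correction is +12.8 kcal/mol, four in five from +11.6 kcal/mol to +14.4 kcal/mol; here it lies inside that range. A margin of 1.6 kcal/mol around the electronic barrier plus 12.8 kcal/mol took in at least four in five of these reactions: keep it for a further reaction. This reaction's own sum, 24.0 kcal/mol, misses the computed 25.5 kcal/mol by 1.5 kcal/mol: inside the margin.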